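`[H]/[N:8]=[C:6](C)\N=[C:3](\C)[CH:1](C)[NH2:2]`

As drawn, a methyl group sits on each of C1, C3 and C6. C1 also carries one hydrogen and the amino nitrogen N2, and H2 is one of the hydrogens on N2. C3 is doubly bonded to the unlabelled central nitrogen, and that nitrogen links C3 to C6. C6 is doubly bonded to the terminal nitrogen N8, which bears one hydrogen. The step reads `[H]/[N:8]=[C:6](C)\N=[C:3](\C)[CH:1](C)[NH2:2]>>[H]/[N:2]=[CH:1]\C.C[C:6]1([NH2:8])N=[C:3]1C`. On the right stand two molecules. One is a small chain in which N2 is doubly bonded to C1. The other is a three-membered ring made of C3, C6 and the central nitrogen, with an amino group on C6. Two bonds form, C3-C6 and N8-H2, and two break, C1-C3 and N2-H2. C1-N2 rises to a double bond and C6-N8 drops to a single bond. At the transition state the reacting atoms form a ring of six atoms: C1, N2, H2, N8, C6 and C3.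

The forecaster reasoned that the lone pair on N8 would pull H2 off N2. It reasoned that the electrons of the N2-H2 bond would go into the new double bond to C1 and expel C3. The forecaster expected the transfer of H2 to lead, with the C1-C3 bond lengthening behind it. The forecaster reasoned that C6 would have to lose its conjugation and turn tetrahedral, so it expected the ring closure to be the uphill part of the path. It expected the C3-C6 bond to form only past the saddle point. The path would then run in two stages through one transition state, and that state should lie late and resemble the fragmented pair with the ring still open. The forecaster reasoned that a broken carbon-carbon single bond and a newly built three-membered ring would make the step costly, with no stabilisation available to offset them.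

Energies and bond orders now take over from these expectations. Unless something else is named, an energy here is an electronic energy at B3LYP-D3(BJ)/def2-SVP in the gas phase, and a barrier is counted from the minimum at the reactant end of the path. The bond orders are of Wiberg's kind, in the IAO basis and the charges are IAO charges.

Four distances carry the account: those of the two bonds that form and of the two that break. Where do they stand near the reactant end of the stretch? At 1% of the stretch of the path in which the bonds change the electronic energy at B3LYP-D3(BJ)/def2-SVP in the gas phase is 21.2 kcal/mol above the minimum at the reactant end of the path, with C3-C6 at 2.22 Å (bond order 0.01), N8-H2 at 2.00 Å (0.05), C1-C3 at 1.76 Å (0.87), N2-H2 at 1.02 Å (0.87).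

The next place to look is the saddle point, and the question is its position along the stretch. The transition state lies at 62% of the stretch of the path in which the bonds change. What do the four bonds look like at that point? At 62% of the stretch of the path in which the bonds change the electronic energy at B3LYP-D3(BJ)/def2-SVP in the gas phase is 74.1 kcal/mol above the minimum at the reactant end of the path, with C3-C6 at 1.95 Å (bond order 0.29), N8-H2 at 1.19 Å (0.55), C1-C3 at 2.50 Å (0.30), N2-H2 at 1.42 Å (0.35). On the location of the saddle point, the blind forecast that the transition state would be late does not hold: judged by how far the bond changes have come, the transition state is central.

How high does the path climb to reach it? The calculation gives a barrier of 74.1 kcal/mol in electronic energy above the minimum at the reactant end of the path at B3LYP-D3(BJ)/def2-SVP in the gas phase, beside a barrier of 79.9 kcal/mol in electronic energy above the minimum at the reactant end of the path at ωB97M-V/def2-TZVP//B3LYP-D3(BJ)/def2-SVP in the gas phase. As for the height, the blind forecast of 52.0 kcal/mol for the barrier in electronic energy above the minimum at the reactant end of the path at B3LYP-D3(BJ)/def2-SVP in the gas phase was 22.1 kcal/mol too low.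

What remains is the relation among the bonds, beginning with the hydrogen, which leaves one nitrogen and arrives on another. Along the path N2-H2 and N8-H2 change together, and N2-H2 and N8-H2 are about equally far along at the transition state. The ring bond and the breaking carbon-carbon bond come next, viewed at the saddle point. C1-C3 is further along than C3-C6 at the transition state. At the transition state, C3-C6 is less advanced than N8-H2.

Where along the stretch does each bond reach the midpoint of its change? C1-C3 is half changed at 54% of the stretch of the path in which the bonds change. N8-H2 is half changed at 60% of that stretch. N2-H2 is half changed at 59% of that stretch. C3-C6 is half changed at 73% of that stretch. The blind forecast that the path would run in two stages does not hold: along the path the bonds change in one stage. The forecast that N8-H2 would change before C1-C3 along the path has the numbers leaning against it: they put C1-C3 ahead, though not by enough on every measure for a firm call.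

The far side of the stretch remains to be read, with the same four bonds in view and the ring now in question. What do the new ring bond and the new bond to hydrogen look like there? At 99% of the stretch of the path in which the bonds change the electronic energy at B3LYP-D3(BJ)/def2-SVP in the gas phase is 55.5 kcal/mol above the minimum at the reactant end of the path, with C3-C6 at 1.59 Å (bond order 0.83), N8-H2 at 1.02 Å (0.84), C1-C3 at 2.85 Å (0.03), N2-H2 at 1.92 Å (0.07). The point at 99% of that stretch is not the path's end: its energy stands 14.4 kcal/mol above the minimum at the product end of the path. The calculation arrives at a reaction energy in electronic energy between the minima at the two ends of the path at B3LYP-D3(BJ)/def2-SVP in the gas phase that comes to 41.1 kcal/mol.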